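A: On the left of `CCOC(=O)[C:5]1=[C:9](C(=O)OC)[C:6](=[O:4])[C:8](=[O:7])[N:2]1C>>CCOC(=O)/[C:5]([C:9](C(=O)OC)=[C:6]=[O:4])=[N:2]\C.[C-:8]#[O+:7]`, the ring holds N2, C5, C9, C6 and C8. N2 bears a methyl group, C5 an ethyl ester group and C9 a methyl ester group, while C6 and C8 are adjacent ring carbonyl carbons, with O4 on C6 and O7 on C8.

B: And on the right?

A: N2-C8 and C8-C6 break, both at C8, and C8 leaves with O7 as carbon monoxide. N2-C5 rises to a double bond, C9-C5 drops to a single bond, and C6-C9 rises to a double bond.

B: What do you call that?

A: As drawn, from left to right, this step is a loss of carbon monoxide from a pyrrole-2,3-dione to an imidoylketene.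

B: What would one expect from the structures alone?

A: The forecaster reasoned that two adjacent ring carbonyl groups would be uncomfortable neighbours. It expected the two ester groups to delocalize the open product and ease the loss of carbon monoxide. The forecaster reasoned that breaking two sigma bonds to carbon would buy only the triple bond of carbon monoxide and a ketene, so the electronic energy should end uphill.

B: How high is the saddle point, then?

A: First the convention: what follows is electronic energy at ωB97M-V/def2-TZVP on geometries from B3LYP-D3(BJ)/def2-SVP in the gas phase wherever nothing else is named, with each barrier counted from the reactant at its lowest located minimum. The calculation finds a barrier in electronic energy above the reactant at its lowest located minimum at ωB97M-V/def2-TZVP//B3LYP-D3(BJ)/def2-SVP in the gas phase that comes to 39.9 kcal/mol. The blind forecast of 31.0 kcal/mol for the barrier in electronic energy above the reactant at its lowest located minimum at ωB97M-V/def2-TZVP//B3LYP-D3(BJ)/def2-SVP in the gas phase came out 8.9 kcal/mol too low.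

B: That is bare electronic energy. What comes next?

A: Zero-point energy is the vibrational energy that a molecule keeps even at absolute zero. With that term the saddle point stands at a barrier in electronic energy with zero-point energy above the reactant at its lowest located minimum at ωB97M-V/def2-TZVP//B3LYP-D3(BJ)/def2-SVP in the gas phase that comes to 36.6 kcal/mol. Next comes a barrier in enthalpy above the reactant at its lowest located minimum at ωB97M-V/def2-TZVP//B3LYP-D3(BJ)/def2-SVP in the gas phase that comes to 37.3 kcal/mol. Free energy brings a barrier in free energy (harmonic, 1 atm) above the reactant at its lowest located minimum at ωB97M-V/def2-TZVP//B3LYP-D3(BJ)/def2-SVP in the gas phase that comes to 35.3 kcal/mol.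

B: And the low modes?

A: Handled after Grimme, they give a barrier in free energy (low modes after Grimme, 1 atm) above the reactant at its lowest located minimum at ωB97M-V/def2-TZVP//B3LYP-D3(BJ)/def2-SVP in the gas phase that comes to 35.8 kcal/mol.

B: What about the standard state?

A: The harmonic treatment has a barrier in free energy (harmonic, 1 M) above the reactant at its lowest located minimum at ωB97M-V/def2-TZVP//B3LYP-D3(BJ)/def2-SVP in the gas phase that comes to 35.3 kcal/mol. The Grimme treatment has a barrier in free energy (low modes after Grimme, 1 M) above the reactant at its lowest located minimum at ωB97M-V/def2-TZVP//B3LYP-D3(BJ)/def2-SVP in the gas phase that comes to 35.8 kcal/mol.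

B: Where does the count start?

A: So far it starts from the reactant at its lowest located minimum. The minimum at the reactant end of the path is a starting point of its own, and from there the calculation has a barrier in electronic energy above the minimum at the reactant end of the path at ωB97M-V/def2-TZVP//B3LYP-D3(BJ)/def2-SVP in the gas phase that comes to 39.9 kcal/mol.

B: Where does the step lead?

A: The path ends with a 24.7 kcal/mol reaction energy in electronic energy between the minima at the two ends of the path at ωB97M-V/def2-TZVP//B3LYP-D3(BJ)/def2-SVP in the gas phase. The geometry method gives a 33.5 kcal/mol reaction energy in electronic energy between the minima at the two ends of the path at B3LYP-D3(BJ)/def2-SVP in the gas phase. The separated products show a 26.9 kcal/mol reaction energy in electronic energy between the separate, relaxed molecules of the two sides at ωB97M-V/def2-TZVP//B3LYP-D3(BJ)/def2-SVP in the gas phase. The blind forecast of 10.0 kcal/mol for the reaction energy in electronic energy between the separate, relaxed molecules of the two sides at ωB97M-V/def2-TZVP//B3LYP-D3(BJ)/def2-SVP in the gas phase came out 16.9 kcal/mol too low.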